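`C[c:4]1[cH:2][cH:6]c(=O)o[cH:1]1.c1ccc([C:9]#[CH:7])nc1`

A student asks: what happens to the barrier when the group on the alkyne carbon C9 is changed as this lactone ring adds across the alkyne, and what else changes from member to member?

Let us begin with what the drawing alone tells us, using the 2-pyridyl member as the model: `C[c:4]1[cH:2][cH:6]c(=O)o[cH:1]1.c1ccc([C:9]#[CH:7])nc1>>C[C:4]1=[CH:2][C@H:6]2C(=O)O[C@@H:1]1[CH:7]=[C:9]2c1ccccn1`. One partner is the same everywhere, `C[c:4]1[cH:2][cH:6]c(=O)o[cH:1]1`, a lactone ring with a methyl group on C4. C1 stands between C4 and the ring oxygen. C6 stands between C2 and the carbonyl carbon, and C2 stands between C4 and C6. Each of the two lactone carbons that will react therefore has a neighbour worth noting: C1 is bonded directly to the ring oxygen, and C6 to the carbon of the carbonyl group. The methyl group sits one atom along from C1.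

The other partner is a terminal alkyne, here `[CH:7]#[C:9]c1ccccn1`. Its end carbon, C7, carries a hydrogen, and its inner carbon, C9, carries the group that varies. Two bonds form in every member: C6-C9 and C1-C7. C2-C4 rises to a double bond. C6-C2 and C4-C1 are drawn as single bonds in the product. C9-C7, a triple bond in the alkyne, is drawn as a double bond in the product. The carbonyl carbon and the ring oxygen end up as a bridge between C6 and C1, as `CC1=C[C@H]2C(=O)O[C@@H]1C=C2c1ccccn1` shows.

What differs sits directly on a reacting atom, the one that bonds to C6. By the atom attached to C9, the five members fall into three sets. In the 2-pyridyl, 2-thienyl and 4-nitrophenyl members, a ring carbon is attached to C9. The 2-pyridyl ring has a nitrogen next to that carbon, the 2-thienyl ring has a sulfur next to it, and the 4-nitrophenyl ring has a nitro group opposite it. In the tert-butyl member, `[CH:7]#[C:9]C(C)(C)C`, C9 carries a saturated carbon with three methyl groups. In the dimethoxyboryl member, `[CH:7]#[C:9]B(OC)OC`, C9 carries a boron atom with two methoxy groups.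

What order might one look for from these structures alone? The forecaster reasoned that the group on C9 would set the order by itself. It expected two effects: how far the group would lower the empty orbital of the triple bond, and how much room it would take up at the forming C6-C9 bond. The forecaster expected that the dimethoxyboryl member would have the lowest barrier, since the empty orbital on boron should conjugate with the triple bond and the group should be small. The forecaster reasoned that the 4-nitrophenyl member would come next, since its ring should withdraw strongly. The forecaster expected that the 2-pyridyl member would follow, since its ring should withdraw more weakly. The forecaster thought that the 2-thienyl ring would donate into the triple bond and would give a barrier above the pyridyl case. The forecaster judged that the tert-butyl group would act as a donor and would press hardest against C6 and the carbonyl, giving the highest barrier of the five.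

Let us turn to the energies. Unless something else is named, an energy here is an electronic energy at ωB97M-V/def2-TZVP on geometries from B3LYP-D3(BJ)/def2-SVP in the gas phase, and a barrier is counted from the separated molecules. The blind forecast that the barriers would rise in the order the dimethoxyboryl member, the 4-nitrophenyl member, the 2-pyridyl member, the 2-thienyl member and the tert-butyl member does not hold: in rising order of the barrier in electronic energy above the separated molecules at ωB97M-V/def2-TZVP//B3LYP-D3(BJ)/def2-SVP in the gas phase: the dimethoxyboryl member, 19.1 kcal/mol; the 2-pyridyl member, 20.9 kcal/mol; the 4-nitrophenyl member, 22.3 kcal/mol, and the tert-butyl member, 23.2 kcal/mol, about the same; the 2-thienyl member, 24.9 kcal/mol. The series spans a range of 5.8 kcal/mol between the lowest and the highest value of the barrier in electronic energy above the separated molecules at ωB97M-V/def2-TZVP//B3LYP-D3(BJ)/def2-SVP in the gas phase in the series. Beside it stands a range of 5.0 kcal/mol between the lowest and the highest value of the barrier in electronic energy above the separated molecules at B3LYP-D3(BJ)/def2-SVP in the gas phase in the series.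

Does the reaction energy go along with the barrier here?

In rising order of the reaction energy in electronic energy between the separate, relaxed molecules of the two sides at ωB97M-V/def2-TZVP//B3LYP-D3(BJ)/def2-SVP in the gas phase: the 2-pyridyl member, -44.0 kcal/mol; the 2-thienyl member, -41.7 kcal/mol, and the tert-butyl member, -41.5 kcal/mol, and the 4-nitrophenyl member, -41.2 kcal/mol, about the same; the dimethoxyboryl member, -36.1 kcal/mol. Among the five members, in four of the seven pairs that differ in both, the lower barrier in electronic energy above the separated molecules at ωB97M-V/def2-TZVP//B3LYP-D3(BJ)/def2-SVP in the gas phase goes with the higher reaction energy between the separate, relaxed molecules of the two sides, in the other three with the lower: the two do not go one way together; in two further pairs the barrier differs though the reaction energy does not.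

Now to the two new bonds themselves. By bond order is meant the Wiberg bond order in the IAO basis, at B3LYP-D3(BJ)/def2-SVP. The transition state is early in all five members. In rising order of the share of its change in bond order that C1-C7 has made at the transition state: the tert-butyl member, 40%; the 2-pyridyl member, 46%, and the dimethoxyboryl member, 46%, and the 4-nitrophenyl member, 48%, and the 2-thienyl member, 51%, about the same.

At the other new bond, the shares go member by member. C6-C9 stands at 19% of its change in bond order at the transition state of the 2-pyridyl member, C6-C9 stands at 25% of its change in bond order at the transition state of the tert-butyl member, and C6-C9 stands at 13% of its change in bond order at the transition state of the 2-thienyl member. Then, C6-C9 stands at 23% of its change in bond order at the transition state of the dimethoxyboryl member, and C6-C9 stands at 18% of its change in bond order at the transition state of the 4-nitrophenyl member. Setting the two bonds side by side in two of the members, at the transition state of the 2-thienyl member, C6-C9 is less advanced than C1-C7, and C1-C7 is further along than C6-C9 at the transition state of the dimethoxyboryl member.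

The distances at the transition state come next, beginning at the terminal carbon of the alkyne. In rising order of the length of C1-C7 at the transition state: the 2-thienyl member, 1.90 Å; the 4-nitrophenyl member, 1.96 Å, and the 2-pyridyl member, 1.98 Å, and the dimethoxyboryl member, 1.98 Å, about the same; the tert-butyl member, 2.09 Å. Among the five members, in four of the six pairs that differ in both, the lower barrier in electronic energy above the separated molecules at ωB97M-V/def2-TZVP//B3LYP-D3(BJ)/def2-SVP in the gas phase goes with the longer C1-C7 distance at the transition state, in the other two with the shorter: the two do not go one way together; in three further pairs the barrier differs though that distance does not.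

Now the C6-C9 distance.

In rising order of the length of C6-C9 at the transition state: the tert-butyl member, 2.48 Å; the dimethoxyboryl member, 2.55 Å; the 2-pyridyl member, 2.60 Å; the 4-nitrophenyl member, 2.67 Å; the 2-thienyl member, 2.93 Å. Among the five members, in seven of the nine pairs that differ in both, the lower barrier in electronic energy above the separated molecules at ωB97M-V/def2-TZVP//B3LYP-D3(BJ)/def2-SVP in the gas phase goes with the shorter C6-C9 distance at the transition state, in the other two with the longer.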